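`C/[CH:7]=[CH:4]/[CH:2]=[CH2:6].O=C1C=CC(=O)[CH:1]=[C:9]1Br`

Four dienes meet one quinone here. On the quinone `O=C1C=CC(=O)[C:9](Br)=[CH:1]1`, C9 bears the bromine and C1 bears a hydrogen, and each of these two carbons stands next to a carbonyl carbon. Each diene ends in a methylene at C6 and carries a single group at its other end, C7. The methyl member has the diene `[CH2:6]=[CH:2]/[CH:4]=[CH:7]/C`, the trifluoromethyl member has `C=C/C=C/C(F)(F)F`, the fluoro member has `C=C/C=C/F` and the methoxy member has `C=C/C=C/OC`.

In every member two bonds form, C6-C9 and C7-C1, and the reacting atoms form a ring of six atoms. C2-C4 rises to a double bond. C6-C2 drops to a single bond, C4-C7 drops to a single bond and C9-C1 drops to a single bond. For the methyl member the reaction is `C/[CH:7]=[CH:4]/[CH:2]=[CH2:6].O=C1C=CC(=O)[CH:1]=[C:9]1Br>>C[C@H:7]1[CH:4]=[CH:2][CH2:6][C@@:9]2(Br)C(=O)C=CC(=O)[C@@H:1]12`.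

What differs sits directly on C7, one of the two diene carbons that take a new bond. The methyl and trifluoromethyl groups are joined to C7 through carbon. The methoxy group is joined to it through oxygen, and the fluoro member has a fluorine atom in that place.

What would one expect from these drawings alone? The forecaster reasoned that the quinone would be electron-poor and that the diene would control the barrier. It thought that the group on C7 would do this by pushing or pulling electron density. It expected the oxygen lone pair of the methoxy group to feed the reacting terminus directly and give the lowest barrier. The methyl group should donate more weakly and come next. Fluorine should give a little and pull strongly, which would place it above methyl. The trifluoromethyl group should withdraw strongly with nothing given back, and that should deplete the carbon that must attack the quinone. The forecaster reasoned that the barriers would rise in the order methoxy, methyl, fluoro, trifluoromethyl.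

How high are the barriers in the calculation? What follows is electronic energy at ωB97M-V/def2-TZVP on geometries from B3LYP-D3(BJ)/def2-SVP in the gas phase wherever nothing else is named, with each barrier counted from the separated molecules. The blind forecast that the barriers would rise in the order the methoxy member, the methyl member, the fluoro member and the trifluoromethyl member holds: in rising order of the barrier in electronic energy above the separated molecules at ωB97M-V/def2-TZVP//B3LYP-D3(BJ)/def2-SVP in the gas phase: the methoxy member, 11.6 kcal/mol; the methyl member, 12.7 kcal/mol; the fluoro member, 15.2 kcal/mol; the trifluoromethyl member, 17.4 kcal/mol. The series spans a range of 5.8 kcal/mol between the lowest and the highest value of the barrier in electronic energy above the separated molecules at ωB97M-V/def2-TZVP//B3LYP-D3(BJ)/def2-SVP in the gas phase in the series. Beside it stands a range of 5.4 kcal/mol between the lowest and the highest value of the barrier in electronic energy above the separated molecules at B3LYP-D3(BJ)/def2-SVP in the gas phase in the series.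

How does the whole step come out between the separate molecules? The calculation gives a reaction energy of -43.2 kcal/mol in electronic energy between the separate, relaxed molecules of the two sides at ωB97M-V/def2-TZVP//B3LYP-D3(BJ)/def2-SVP in the gas phase for the methyl member. Beside it stands a reaction energy of -42.5 kcal/mol in electronic energy between the separate, relaxed molecules of the two sides at ωB97M-V/def2-TZVP//B3LYP-D3(BJ)/def2-SVP in the gas phase for the trifluoromethyl member. The same treatment has a reaction energy of -46.4 kcal/mol in electronic energy between the separate, relaxed molecules of the two sides at ωB97M-V/def2-TZVP//B3LYP-D3(BJ)/def2-SVP in the gas phase for the fluoro member. For the remaining diene there is a reaction energy of -41.5 kcal/mol in electronic energy between the separate, relaxed molecules of the two sides at ωB97M-V/def2-TZVP//B3LYP-D3(BJ)/def2-SVP in the gas phase for the methoxy member. Does the reaction energy go along with the barrier here?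

Among the four members, in three of the four pairs that differ in both, the lower barrier in electronic energy above the separated molecules at ωB97M-V/def2-TZVP//B3LYP-D3(BJ)/def2-SVP in the gas phase goes with the higher reaction energy between the separate, relaxed molecules of the two sides, in the other one with the lower; in two further pairs the barrier differs though the reaction energy does not.

The bond orders are of Wiberg's kind, in the IAO basis, at B3LYP-D3(BJ)/def2-SVP. How far have the two new bonds come at the transition state? The transition state is early in all four members. On average the two forming bonds stand at 36% of their change in bond order at the transition state of the methyl member, and on average the two forming bonds stand at 37% of their change in bond order at the transition state of the trifluoromethyl member. On average the two forming bonds stand at 36% of their change in bond order at the transition state of the fluoro member, and on average the two forming bonds stand at 36% of their change in bond order at the transition state of the methoxy member.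

Taking the bonds one at a time, in rising order of the share of its change in bond order that C6-C9 has made at the transition state: the trifluoromethyl member, 32%, and the fluoro member, 33%, and the methyl member, 34%, about the same; the methoxy member, 45%. For the other new bond, in rising order of the share of its change in bond order that C7-C1 has made at the transition state: the methoxy member, 27%; the fluoro member, 38%, and the methyl member, 38%, and the trifluoromethyl member, 42%, about the same. C6-C9 is further along than C7-C1 at the transition state of the methoxy member. How evenly do the two bonds change? The transition states show a synchronicity of 0.94 at the transition state of the methyl member and a synchronicity of 0.88 at the transition state of the trifluoromethyl member. Beside these stand a synchronicity of 0.93 at the transition state of the fluoro member and a synchronicity of 0.74 at the transition state of the methoxy member.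

What remains is the gap between C6 and C9 in the optimised structures. They have a C6-C9 distance of 2.24 Å at the transition state of the methyl member and a C6-C9 distance of 2.29 Å at the transition state of the trifluoromethyl member. Beside these stand a C6-C9 distance of 2.26 Å at the transition state of the fluoro member and a C6-C9 distance of 2.07 Å at the transition state of the methoxy member. Does this distance go along with the barrier?

Among the four members, in every pair that differs in both, the lower barrier in electronic energy above the separated molecules at ωB97M-V/def2-TZVP//B3LYP-D3(BJ)/def2-SVP in the gas phase goes with the shorter C6-C9 distance at the transition state; in two further pairs the barrier differs though that distance does not.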